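The tert-butyl member: `CC(C)(C)[N+:6]([B-:1](Cl)(Cl)[CH2:7][CH:4]=[CH2:5])=[CH2:9]>>CC(C)(C)[N:6]([B:1](Cl)Cl)[CH2:9][CH2:5][CH:4]=[CH2:7]`

The cyanomethyl member: `N#CC[N+:6]([B-:1](Cl)(Cl)[CH2:7][CH:4]=[CH2:5])=[CH2:9]>>N#CC[N:6]([B:1](Cl)Cl)[CH2:9][CH2:5][CH:4]=[CH2:7]`

Read from left to right, both reactions drawn here are of one class: each is a transfer of the allyl group from boron to the imine carbon within the adduct of an allylborane with an imine, over a ring of six, giving an aminoborane.

The two reactants differ at one position, the group on N6: the tert-butyl member carries a tert-butyl group there, a quaternary carbon with three methyl groups, and the cyanomethyl member carries a cyanomethyl group, a methylene carbon bearing a cyano group. Each reactant is a neutral molecule with two formal charges. B1, negative, holds two chlorines, the allyl group through C7, and the positive N6. N6 also has a double bond to the terminal methylene carbon C9. In the allyl group, C7 is joined to C4, and C4 has a double bond to C5. In both members, C5-C9 forms and C7-B1 breaks. C4-C7 rises to a double bond, and C5-C4 and N6-C9 each drop to a single bond. The changed group stands on N6, an atom that forms and breaks no bond as drawn; N6 is next to C9, which receives the new bond, and to B1, which loses the old one. Each product carries no formal charges: N6 holds its group, a dichloroboryl group through B1, and C9, which begins the chain C9, C5, C4, C7 that ends in a terminal double bond between C4 and C7.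

Each structure is optimised at B3LYP-D3(BJ)/def2-SVP, and the harmonic frequencies are computed on it at the same level; no lower barrier is named where the two lie within 1.0 kcal/mol; all barriers here come from one level, B3LYP-D3(BJ)/def2-SVP, in the gas phase; both members' barriers are counted from the reactant at its lowest located minimum; the free energies are for 298.15 K, each molecule taken as an ideal gas at 1 atm. The members are compared by their boat transition states, and the chair ones are left out.

In electronic energy the barrier is 16.1 kcal/mol for the tert-butyl member and 12.5 kcal/mol for the cyanomethyl member; between the two lies a gap of 3.6 kcal/mol, the cyanomethyl member being the lower.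

In free energy the calculation gives 17.4 kcal/mol for the tert-butyl member and 13.6 kcal/mol for the cyanomethyl member; the cyanomethyl member's is the lower by 3.8 kcal/mol.

Between electronic energy and free energy the two barriers move by +1.3 kcal/mol (the tert-butyl member) and +1.1 kcal/mol (the cyanomethyl member); the gap between the two, counted as the cyanomethyl member's barrier less the tert-butyl member's, changes from -3.6 kcal/mol to -3.8 kcal/mol, by 0.2 kcal/mol.

Among 101 counted pairs that 97 reactions of the class form, a single barrier moves by a median of 1.6 kcal/mol, the gap of a pair by a median of 0.3 kcal/mol, signs left aside; eight of ten gaps stay within 0.7 kcal/mol; among the 71 pairs with a called gap in electronic energy the order is the same in free energy for 64, the other way round for none and too close to call for 7; the count takes in this pair too.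

If a further pair of this class is in question, the gap in free energy is estimated as the gap in electronic energy, plus or minus 0.7 kcal/mol in eight cases of ten; a single barrier is another matter: its median move, 1.6 kcal/mol, is at least twice the gap's, 0.3 kcal/mol; what is counted is what the change of the kind of energy does to a pair's gap, not the error of the harmonic treatment.

Here the gap moves by 0.2 kcal/mol, which is within the allowance of 0.7 kcal/mol; the cyanomethyl member has the lower barrier in electronic energy and in free energy alike: the order holds.

How often such an estimate holds was counted on some computed cases of the class; for further cases it may hold less often.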